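Faced with `C/[N:8]=[C:5](\c1ccccc1Cl)[O:3][c:4]1ccccc1>>C[N:8]([C:5](c1ccccc1Cl)=[O:3])[c:4]1ccccc1`, the forecaster pictured the phenyl ring on O3 migrating to N8. As drawn, from left to right, this step is a Chapman rearrangement. In the drawing, C4 is the ring carbon of the phenyl group joined to O3. O3 and N8 are both joined to C5, which also carries the chlorophenyl ring, and N8 carries a methyl group. C4-N8 forms and C4-O3 breaks in the same step; O3-C5 rises to a double bond and C5-N8 drops to a single bond.

The forecaster reasoned that N8 would attack C4 in the manner of a nucleophilic aromatic substitution. O3 would then leave as the carbonyl formed. The forecaster reasoned that both ends of the shift, being tied to C5, would force a cyclic arrangement with C4 between O3 and N8. The phenyl ring would be twisted out of the imidate plane. The forecaster argued that overlap between the nitrogen lone pair and C4 would be poor in that arrangement. It thought that a phenyl ring without an electron-withdrawing substituent would do nothing for the negative charge gathering on it. It judged that N8 would be only a modest nucleophile as the methyl-bearing nitrogen of an imine. The forecaster assumed that the gain from forming an amide would do nothing to ease the cost of the shift. The forecaster concluded that these costs would decide the barrier and named a figure for it. For the saddle point the forecaster pictured a nearly symmetric bridge over C4, with the forming and the breaking bond of like length. It also expected the transition state to be central along the path.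

Barriers are counted from the minimum at the reactant end of the path; unless something else is named they are given in electronic energy with zero-point energy, in the gas phase, at ωB97M-V/def2-TZVP//B3LYP-D3(BJ)/def2-SVP. The two ends of the path are separated by a -16.6 kcal/mol reaction energy in electronic energy with zero-point energy between the minima at the two ends of the path at ωB97M-V/def2-TZVP//B3LYP-D3(BJ)/def2-SVP in the gas phase. The climb comes out as a barrier of 40.6 kcal/mol in electronic energy with zero-point energy above the minimum at the reactant end of the path at ωB97M-V/def2-TZVP//B3LYP-D3(BJ)/def2-SVP in the gas phase. The blind forecast of 38.0 kcal/mol for the barrier in electronic energy with zero-point energy above the minimum at the reactant end of the path at ωB97M-V/def2-TZVP//B3LYP-D3(BJ)/def2-SVP in the gas phase came out 2.6 kcal/mol too low.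

The optimised saddle point has a single imaginary frequency of 607i cm-1. Of the stretching of the two forming and breaking bonds in the imaginary mode, C4-N8 makes up 45%. The new bond settles at a C4-N8 distance of 1.43 Å at the product end of the path. Back along the path, the saddle geometry shows a C4-N8 distance of 1.83 Å at the transition state, and the forecast of 2.00 Å for C4-N8 came out 0.17 Å too long. The breaking bond starts from a C4-O3 distance of 1.39 Å at the reactant end of the path. The saddle geometry then has a C4-O3 distance of 1.70 Å at the transition state. The forecast of 1.95 Å for C4-O3 came out 0.25 Å too long.

The bond orders are of Wiberg's kind, in the IAO basis and the charges are IAO charges, at B3LYP-D3(BJ)/def2-SVP. For the nitrogen, the calculation pairs N8 with a charge of -0.31 e at the reactant end of the path with N8 with a charge of -0.21 e at the transition state. For the oxygen, the corresponding pair is O3 with a charge of -0.32 e at the reactant end of the path and O3 with a charge of -0.39 e at the transition state. Along the path the bonds change in one stage. The two bonds on the migrating carbon show C4-N8 with a bond order of 0.51 at the transition state and C4-O3 with a bond order of 0.57. Around C5 the structure has O3-C5 with a bond order of 1.26 and C5-N8 with a bond order of 1.56. How far the reaction has come can be read from the progress of each bond: C4-N8 stands at 51% of its change in bond order, and C4-O3 stands at 41% of its change in bond order. On average the two forming and breaking bonds stand at 46% of their change in bond order. The blind forecast that the transition state would be central holds: this is a central transition state.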